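`CC(C)[C:6]([CH-:7][N+:10](C)=[CH2:8])=[C:2](C)[CH3:9]>>CC(C)/[C:6](=[CH:7]/[N:10](C)[CH3:8])[C:2](C)=[CH2:9]`

`CC(=O)[C:6]([CH-:7][N+:10](C)=[CH2:8])=[C:2](C)[CH3:9]>>CC(=O)/[C:6](=[CH:7]/[N:10](C)[CH3:8])[C:2](C)=[CH2:9]`

The two reactions shown share their class: either one, taken from left to right as drawn, is a [1,6] shift of hydrogen from a methyl group, cis to the dipole on the far carbon of the vinyl group, to the methylene end of a vinyl azomethine ylide, giving an N-methyl-1-aminodiene.

The one change between the two structures is the group on C6: an isopropyl group in the isopropyl member, an acetyl group in the acetyl member. On the left-hand side of each reaction stands the ylide. Its methylene end, C8, is double-bonded to N10, which carries a methyl group and a positive formal charge. N10 is joined to C7, which carries one hydrogen and a negative formal charge. C7 is joined to C6, and C6 is double-bonded to C2, which bears C9 and a second methyl group. On the right-hand side stands a neutral diene, with C8 now a methyl carbon on N10. In both members H9-C8 forms and H9-C9 breaks. C9-C2 rises to a double bond, and C6-C7 rises to a double bond. C2-C6 drops to a single bond, and N10-C8 drops to a single bond. On both sides the changed group stands on C6, an atom whose bonds to C2 and C7 change. C8 and C9, the carbons that hold H9 on one side or the other, lie further off.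

Only the level changes; the reaction energies stay electronic and in the gas phase; for both members the reaction energy is taken between the reactant and the product, each at its lowest located minimum, right-hand side less left-hand side; structures are not part of the comparison: reactants and products are those optimised at B3LYP-D3(BJ)/def2-SVP for both levels; reaction energies are ranked with their signs, the more negative being the lower, and not ranked at 1.0 kcal/mol or less apart.

For the reaction energy at M06-2X/def2-TZVP the calculation returns -23.4 kcal/mol for the isopropyl member and -28.2 kcal/mol for the acetyl member; the difference comes to 4.8 kcal/mol, and the lower value belongs to the acetyl member.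

At ωB97M-V/def2-TZVP the reaction energy of the isopropyl member is -24.6 kcal/mol and that of the acetyl member -30.0 kcal/mol, so that the acetyl member lies 5.4 kcal/mol lower.

The difference, the acetyl member's reaction energy less the isopropyl member's, is what a formal exchange would cost or give: the acetyl member's reaction forwards together with the isopropyl member's backwards.

Between M06-2X/def2-TZVP and ωB97M-V/def2-TZVP the shifts in reaction energy are -1.2 kcal/mol for the isopropyl member, -1.8 kcal/mol for the acetyl member; the difference reads -4.8 kcal/mol at M06-2X/def2-TZVP and -5.4 kcal/mol at ωB97M-V/def2-TZVP and so changes by 0.6 kcal/mol.

For 58 counted pairs from 63 reactions of the class, this change of level shifts a reaction energy by 1.4 kcal/mol and the difference within a pair by 0.5 kcal/mol, median sizes; in eight pairs out of ten the difference changes by at most 1.1 kcal/mol; 51 pairs can be ranked at M06-2X/def2-TZVP, and at ωB97M-V/def2-TZVP the ranking is unchanged in 49, reversed in none and lost, as too close, in 2; this pair is one of the pairs counted for the class.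

In the case of one more pair from this class, the difference at M06-2X/def2-TZVP serves as the estimate at ωB97M-V/def2-TZVP, to within 1.1 kcal/mol eight times out of ten; in 49 of the 51 ranked pairs the lower member stays the same; single reaction energies are shifted at least twice as much, 1.4 kcal/mol against 0.5 kcal/mol in the median; agreement between the two settings is counted; the accuracy of either level is a separate matter.

The rule, applied to this pair, misses by 0.6 kcal/mol, within the 1.1 kcal/mol allowed; the acetyl member stays the lower member, at M06-2X/def2-TZVP and at ωB97M-V/def2-TZVP.

How often such an estimate holds was counted on some computed cases of the class; for further cases it may hold less often.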